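`C[Se@@:5](=[O:9])[CH2:1][CH2:7]c1ncco1`

Take nothing on trust; start from the drawing. Se5 carries a methyl group, the oxygen O9 and the carbon C1; C1 is a methylene carbon joined to C7, and C7 bears the oxazole ring and the hydrogen H7. The reaction as drawn is `C[Se@@:5](=[O:9])[CH2:1][CH2:7]c1ncco1>>C[Se:5][OH:9].c1coc([CH:7]=[CH2:1])n1`. The step drawn here, read from left to right, is a selenoxide syn elimination. Comparing the two sides, H7 moves from C7 to O9: H7-O9 forms, H7-C7 breaks and C1-Se5 breaks. C7-C1 rises to a double bond and Se5-O9 drops to a single bond. Selenium leaves with its methyl group, O9 and H7, while C7 and C1 stay joined on the oxazole ring. H7, O9, Se5, C1 and C7 make up the ring of five atoms at the transition state.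

The drawing names the bonds; lengths and energies along the way belong to the calculation, and a number is worth only what its terms are worth. Energies are given in electronic energy at B3LYP-D3(BJ)/def2-SVP in the gas phase, unless something else is named, and a barrier is counted from the minimum at the reactant end of the path. By bond order is meant the Wiberg bond order in the IAO basis, by charge the IAO charge.

What do H7-O9, H7-C7 and C1-Se5 look like on the climb? 25% into the stretch of the path in which the bonds change, the electronic energy at B3LYP-D3(BJ)/def2-SVP in the gas phase stands at 14.0 kcal/mol above the minimum at the reactant end of the path; H7-O9 is 1.42 Å long (bond order 0.27), H7-C7 is 1.22 Å long (0.61), C1-Se5 is 2.30 Å long (0.65). Where, then, does the transition state lie? The transition state comes at 29% of the stretch of the path in which the bonds change. How far have the bonds come there? Judged by how far the bond changes have come at the transition state, 44% on average (under 40% early, over 60% late), the transition state is central; the per cent of the stretch says where it lies on the way, which is another measure. How high does it stand? The calculation gives it a barrier of 15.3 kcal/mol in electronic energy above the minimum at the reactant end of the path at B3LYP-D3(BJ)/def2-SVP in the gas phase. Beside that stands a barrier of 21.7 kcal/mol in electronic energy above the minimum at the reactant end of the path at ωB97M-V/def2-TZVP//B3LYP-D3(BJ)/def2-SVP in the gas phase.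

Do H7-C7 and H7-O9 change together or one after the other? Along the path H7-C7 and H7-O9 change together. And where does each reach the middle of its change? H7-C7 reaches half of its change at 29% of the stretch of the path in which the bonds change, and H7-O9 reaches half of its change at 29% of that stretch. And C1-Se5, the third bond drawn as changing? C1-Se5 reaches half of its change at 38% of that stretch. How does C1-Se5 stand against those two bonds at the transition state? At the transition state, C1-Se5 is less advanced than H7-O9, and at the transition state, H7-C7 is further along than C1-Se5. The path runs in one stage.

Past the saddle point, what is left of H7-C7 and C1-Se5? 48% into the stretch of the path in which the bonds change, the electronic energy at B3LYP-D3(BJ)/def2-SVP in the gas phase stands at 6.6 kcal/mol above the minimum at the reactant end of the path; H7-O9 is 1.00 Å long (bond order 0.75), H7-C7 is 1.80 Å long (0.11), C1-Se5 is 2.46 Å long (0.31). The point at 48% of that stretch is not the path's end: its energy stands 13.4 kcal/mol above the minimum at the product end of the path. The calculation finds a reaction energy in electronic energy between the minima at the two ends of the path at B3LYP-D3(BJ)/def2-SVP in the gas phase that comes to -6.8 kcal/mol.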